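The alkyne `FC[C:5]#[CH:4]` carries a fluoromethyl group on its inner carbon C5 and a single hydrogen on its terminal carbon C4. The boron trichloride `Cl[B:3](Cl)[Cl:8]` has three chlorine atoms on B3, with Cl8 the one that reacts. The reaction as drawn is `FC[C:5]#[CH:4].Cl[B:3](Cl)[Cl:8]>>FC/[C:5](=[CH:4]/[B:3](Cl)Cl)[Cl:8]`. As drawn, from left to right, this step is a haloboration of an alkyne, boron and the halogen adding to one side over four centres. Two bonds form and one breaks. C4-B3 forms at the terminal carbon, the end with the hydrogen. C5-Cl8 forms at the carbon that bears the fluoromethyl group. B3-Cl8 breaks, which leaves boron with two chlorine atoms. The triple bond C4-C5 of the alkyne appears as a double bond in the product, an alkenyl boron dichloride with the fluoromethyl group and Cl8 on the same carbon. Gas phase, electronic energies, barriers from the separated molecules; the geometries come from B3LYP-D3(BJ)/def2-SVP. Between B3LYP/def2-SVP and B3LYP-D3(BJ)/def2-SVP this step's barrier moves by -6.5 kcal/mol: from 20.4 kcal/mol to 13.9 kcal/mol. Over 53 steps of the class, computed alike, that change has a median of -8.0 kcal/mol; its middle eight tenths run from -10.4 kcal/mol to -6.1 kcal/mol: this step lies inside that span. To estimate the barrier at B3LYP-D3(BJ)/def2-SVP of a next step computed alike, take its barrier at B3LYP/def2-SVP, add the median of the class and keep 2.4 kcal/mol as allowance; eight of ten or more of the counted steps lay inside. Left as it stands, this step's 20.4 kcal/mol at B3LYP/def2-SVP lies 6.5 kcal/mol from its barrier at B3LYP-D3(BJ)/def2-SVP; adding the median gives 12.4 kcal/mol and leaves 1.5 kcal/mol: within the allowance. This step belongs to the 53 steps counted.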